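`CC[C:1]#[N+:9][CH2-:8].C[C:5]#[C:2]Br`

Two bonds have to be made: C1-C2 forms and C8-C5 forms. No bond is marked as breaking. The partners are `CC[C:1]#[N+:9][CH2-:8]`, in which C1 is triply bonded to N9 and N9 carries the methylene end C8, and `C[C:5]#[C:2]Br`, whose triple bond joins C2, the carbon with the bromine, to C5, the carbon with the methyl group.

What comes out of the two closures? C1 and C8 are the two neighbours of N9, and C2 and C5 are bonded to each other, so a ring of five atoms closes. It is `CC[C:1]1=[N:9][CH2:8][C:5](C)=[C:2]1Br`. In the drawn product the formal charges on N9 and C8 are gone, and C1-N9 and C2-C5 each drop to a double bond.

Where do the structures come from? The saddle point and the minima on both sides were optimised at B3LYP-D3(BJ)/def2-SVP in the gas phase. Every other level named below is a single point on those structures.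

How high is the barrier, and how does its value depend on the level that evaluates it? A convention comes before any energy: what follows is electronic energy at B3LYP-D3(BJ)/def2-SVP in the gas phase wherever nothing else is named, with each barrier counted from the separated molecules.

What does the change of level do while the basis set stays as it is? In the calculation, set against B3LYP-D3(BJ)/def2-SVP, PBE0-D3(BJ)/def2-SVP//B3LYP-D3(BJ)/def2-SVP moves the barrier, counted from the separated molecules, by 0.5 kcal/mol, which counts as about the same, both in electronic energy in the gas phase.

What does the third level do, whose name differs in both parts? Here, set against B3LYP-D3(BJ)/def2-SVP, ωB97X-D/def2-TZVP//B3LYP-D3(BJ)/def2-SVP raises the barrier, counted from the separated molecules, by 4.4 kcal/mol, both in electronic energy in the gas phase.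

Which values stand behind these two shifts? The geometry's own level yields a 5.8 kcal/mol barrier in electronic energy above the separated molecules at B3LYP-D3(BJ)/def2-SVP in the gas phase. The second level yields a 5.4 kcal/mol barrier in electronic energy above the separated molecules at PBE0-D3(BJ)/def2-SVP//B3LYP-D3(BJ)/def2-SVP in the gas phase. With the third level the same saddle point comes out as a 10.2 kcal/mol barrier in electronic energy above the separated molecules at ωB97X-D/def2-TZVP//B3LYP-D3(BJ)/def2-SVP in the gas phase.

What of the energy of the ring closure as a whole, taken in the same order of levels? The optimisation level has a reaction energy of -99.4 kcal/mol in electronic energy between the separate, relaxed molecules of the two sides at B3LYP-D3(BJ)/def2-SVP in the gas phase. Next comes a reaction energy of -109.5 kcal/mol in electronic energy between the separate, relaxed molecules of the two sides at PBE0-D3(BJ)/def2-SVP//B3LYP-D3(BJ)/def2-SVP in the gas phase. The third value is a reaction energy of -101.5 kcal/mol in electronic energy between the separate, relaxed molecules of the two sides at ωB97X-D/def2-TZVP//B3LYP-D3(BJ)/def2-SVP in the gas phase.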